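Begin with the reacting atoms and what sits on them, here as drawn: `O=C1CC[N+:4](=[CH2:6])[N-:7]1.CO[CH:3]=[CH2:1]>>CO[C@@H:3]1[CH2:6][N:4]2CCC(=O)[N:7]2[CH2:1]1`. As drawn, from left to right, this step is a 1,3-dipolar cycloaddition of an azomethine imine to an alkene.

What do you see on the left? The azomethine imine is built on a ring of five atoms: N4, N7, a carbonyl carbon and two methylene carbons. N7 bears the negative formal charge and is bonded to the carbonyl carbon. N4 bears the positive formal charge and is double-bonded to C6, a methylene end outside the ring. Its partner is methyl vinyl ether, where C3 carries the methoxy group and one hydrogen, and C1 is the methylene end. And on the right? You find a single molecule with no formal charges. Which bonds are new? C6-C3 forms and N7-C1 forms. What has become of the two double bonds? C6-N4 drops to a single bond, and C3-C1 drops to a single bond. The new ring has five atoms, C3, C6, N4, N7 and C1, and it shares N4 and N7 with the original ring. C3 now has four different neighbours: the methoxy oxygen, a hydrogen, C6 and C1.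

The geometries come from B3LYP-D3(BJ)/def2-SVP and stay the same at both levels; electronic energies in the gas phase are used throughout; each reaction energy is taken between the separate, relaxed molecules of the two sides. At B3LYP-D3(BJ)/def2-SVP this step's reaction energy is -37.3 kcal/mol; at ωB97M-V/def2-TZVP it is -40.0 kcal/mol; that is a shift of -2.7 kcal/mol. For this class (494 counted steps), the shift has its median at -2.0 kcal/mol; -2.9 kcal/mol to -0.6 kcal/mol holds eight of ten; this step is among those counted and lies inside that span. As to a further step of the class, the reaction energy at ωB97M-V/def2-TZVP is estimated as the one at B3LYP-D3(BJ)/def2-SVP less 2.0 kcal/mol, usually to within 1.4 kcal/mol, that span's farthest reach from its median; what the margin covers is the shift's spread among the counted steps, not the error of either level; 1.4 kcal/mol of margin on a median of 2.0 kcal/mol is more than half: what carries to a further step is the direction of the shift more than its size. This step by the rule: -37.3 kcal/mol less 2.0 kcal/mol comes to -39.3 kcal/mol, against -40.0 kcal/mol at ωB97M-V/def2-TZVP; the two values lie 0.7 kcal/mol apart, inside the margin; without the median shift the two values lie 2.7 kcal/mol apart.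

How often such an estimate holds was counted on some computed cases of the class; for further cases it may hold less often.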